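Which bonds have to be made and broken in `C=[C:6](C)[C:7](=O)[CH2:5][CH:4]=O>>O=[C:7]=[CH2:5].C=[C:6](C)[CH:4]=O`? C6-C4 forms, C5-C4 breaks, C7-C6 breaks, and C5-C7 rises to a double bond. What does the drawing itself tell us? C6 carries the methyl group and the methylene end; in the reactant it is bonded to the ketone carbon C7, and in `C=[C:6](C)[CH:4]=O` it is bonded to C4 of the aldehyde group, while C7 and C5 leave as `[CH2:5]=[C:7]=O`. At the saddle point the reacting atoms C4, C5, C7 and C6 form a ring of four atoms.

That saddle point and the minima on both sides were optimised at B3LYP-D3(BJ)/def2-SVP. The two other levels here, M06-2X/def2-TZVP and ωB97M-V/def2-TZVP, are single points on those geometries. A careful reader has to ask three things. How high is the saddle point above the reactant end? Does the step cost energy overall, and how much? And how far does the barrier differ from one level to the next?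

What follows is electronic energy at B3LYP-D3(BJ)/def2-SVP in the gas phase wherever nothing else is named, with each barrier counted from the minimum at the reactant end of the path. For the step as drawn, the calculation finds a barrier in electronic energy above the minimum at the reactant end of the path at B3LYP-D3(BJ)/def2-SVP in the gas phase that comes to 77.9 kcal/mol. The same path carries a 22.9 kcal/mol reaction energy in electronic energy between the minima at the two ends of the path at B3LYP-D3(BJ)/def2-SVP in the gas phase.

Can one level be trusted alone? A further single point yields a barrier in electronic energy above the minimum at the reactant end of the path at M06-2X/def2-TZVP//B3LYP-D3(BJ)/def2-SVP in the gas phase that comes to 81.9 kcal/mol. For the two ends of the step, it yields a 22.3 kcal/mol reaction energy in electronic energy between the minima at the two ends of the path at M06-2X/def2-TZVP//B3LYP-D3(BJ)/def2-SVP in the gas phase. Going from B3LYP-D3(BJ)/def2-SVP to M06-2X/def2-TZVP//B3LYP-D3(BJ)/def2-SVP, in electronic energy in the gas phase, raises the barrier, counted from the minimum at the reactant end of the path, by 4.0 kcal/mol.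

What, then, does the remaining level say? Its single point returns a barrier in electronic energy above the minimum at the reactant end of the path at ωB97M-V/def2-TZVP//B3LYP-D3(BJ)/def2-SVP in the gas phase that comes to 83.0 kcal/mol. For the two ends, it returns a 22.6 kcal/mol reaction energy in electronic energy between the minima at the two ends of the path at ωB97M-V/def2-TZVP//B3LYP-D3(BJ)/def2-SVP in the gas phase. Going from B3LYP-D3(BJ)/def2-SVP to ωB97M-V/def2-TZVP//B3LYP-D3(BJ)/def2-SVP, in electronic energy in the gas phase, raises the barrier, counted from the minimum at the reactant end of the path, by 5.2 kcal/mol.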